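I begin where the forecaster began. The forecaster pictured a four-centre fragmentation, with the methyl group handed from one carbon to another inside a small ring.

Let me lay the structures out for myself. The reactant is `[H]/N=[C:3](\[N:5](C)/[C:7](C)=N\[H])[CH3:9]`. C9 is a methyl group on C3. C3 is bonded to N5, and N5 is bonded to C7. The products are `C[N:5]=[C:3]=N` and `C[C:7](=N)[CH3:9]`. I compare the pictures. C9-C7 forms. C9-C3 breaks. N5-C7 breaks. The reacting atoms C3, N5, C7 and C9 make a ring of four atoms at the saddle point. That much I can read off the drawings.

Now the forecaster's reasoning. The forecaster argued that a methyl group has no lone pair and no pi system to support a bridging position. It reasoned that the methyl carbon would have to sit between two carbons with both partial bonds long and weak. The forecaster thought that a four-membered arrangement would give poor overlap. On these points it expected a costly step and committed to a barrier. For C9-C3 the forecaster expected a substantially stretched bond at the transition state. For N5-C7 it expected a clearly lengthened bond, and it thought that this cleavage would be less advanced than the methyl transfer. The forecaster judged that the products should lie above the reactant, and it concluded that the transition state would be late.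

I turn to the geometry. At the saddle point the calculation gives 1.94 Å for C9-C7 and 2.28 Å for C9-C3 and 1.56 Å for N5-C7 at the transition state. I note the two bonds to the methyl carbon side by side: C9-C7 at the transition state, 1.94 Å, is shorter than C9-C3, 2.28 Å.

Next I want bond orders, and I fix their meaning: the charges are IAO charges and the bond orders are of Wiberg's kind, in the IAO basis, at B3LYP-D3(BJ)/def2-SVP on the data set's geometries. For the bond to the old carbon, C9-C3 has made 80% of its change in bond order at the transition state. For the new bond, C9-C7 has made 51% of its change in bond order. For the carbon-nitrogen bond, N5-C7 has made 34% of its change in bond order. I set the two breaking bonds against each other: the bond order of C9-C3 at the transition state, 0.20, is smaller than that of N5-C7, 0.75. The fourth ring bond is not redrawn by breaking or forming, and here the calculation gives N5-C3 with a bond order of 1.53 at the transition state. As an overall figure, the three forming and breaking bonds have made 55% of their change in bond order on average. The calculation also gives a synchronicity of 0.77 at the transition state.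

A look at the charges. The methyl carbon carries a charge of -0.57 e on C9 at the transition state, and its old partner carries a charge of 0.37 e on C3.

Now I need energies. The convention: barriers are counted from the reactant as the data set optimised it on its own; unless something else is named they are given in electronic energy, in the gas phase, at B3LYP-D3/TZVP. The RGD1 data set gives the energies, at B3LYP-D3/TZVP; ours, on the set's geometries, are the bond orders and charges, at B3LYP-D3(BJ)/def2-SVP; the set assigned the saddle point to this reaction with a trained classifier, and it reports no path followed from it at a DFT level. For the forward step the calculation gives a barrier of 89.9 kcal/mol in electronic energy at B3LYP-D3/TZVP in the gas phase (above the reactant as the data set optimised it on its own). Between the two sides it gives a reaction energy of 12.3 kcal/mol in electronic energy at B3LYP-D3/TZVP in the gas phase (between the molecules of the two sides, each as the data set optimised it on its own). For the way back it gives a reverse barrier in electronic energy at B3LYP-D3/TZVP in the gas phase (above the separate products, each as the data set optimised it on its own) that comes to 77.6 kcal/mol.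

I go through the items one at a time. On the height of the step: the blind forecast of 62.0 kcal/mol for the barrier in electronic energy at B3LYP-D3/TZVP in the gas phase (above the reactant as the data set optimised it on its own) came out 27.9 kcal/mol too low. On the bond from the methyl carbon to C3: the blind forecast of 2.15 Å for C9-C3 at the transition state came out 0.13 Å too short, which counts as a hit. On the bond from N5 to C7: the forecast of 1.85 Å for N5-C7 came out 0.29 Å too long. On the position of the saddle point: the blind forecast that the transition state would be late does not hold: the transition state is central.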